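`Clc1ccc([C:8]#[N+:3][S-:1])cc1.C[Se][CH:6]=[CH2:2]`

Two bonds have to be made, C8-C6 and S1-C2, in the step drawn as `Clc1ccc([C:8]#[N+:3][S-:1])cc1.C[Se][CH:6]=[CH2:2]>>C[Se][C@@H:6]1[C:8](c2ccc(Cl)cc2)=[N:3][S:1][CH2:2]1`. The step drawn here, read from left to right, is a 1,3-dipolar cycloaddition of a nitrile sulfide to an alkene. Read the drawing atom by atom and trust only what it shows. On the left, S1 carries the formal negative charge and N3 the formal positive charge, and N3 stands between S1 and C8. C8 bears the chlorinated phenyl ring and is tied to N3 by a triple bond. In the other reactant, C6 carries the selenium atom with its methyl group, C2 is the methylene end, and the two are joined by a double bond. On the right, C8 is bonded to C6 and S1 to C2, and the chain C6, C8, N3, S1, C2 has closed on itself. The drawn product holds a five-membered ring. No bond is drawn as gone altogether. C8-N3 is drawn as a double bond on the right, and C6-C2 drops to a single bond. The chlorine and the selenium group stay where they are drawn, on the phenyl ring and on C6. A sceptic asks what each number will mean. Barriers are counted from the complex of the two partners; unless something else is named they are given in electronic energy, in the gas phase, at B3LYP-D3(BJ)/def2-SVP. Charges are IAO charges and bond orders are Wiberg bond orders in the IAO basis.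

Look at the two pairs of atoms that must join, C8 with C6 and S1 with C2: how far apart are they, and what energy stands beside those distances? 1% into the stretch of the path in which the bonds change, the electronic energy at B3LYP-D3(BJ)/def2-SVP in the gas phase stands at 7.8 kcal/mol above the complex of the two partners; C8-C6 is 2.75 Å long (bond order 0.04), S1-C2 is 3.02 Å long (0.07). The path has a single stage. For C8-C6 and S1-C2, at which point of the stretch does the transition state lie? The transition state lies at 42% of the stretch of the path in which the bonds change. Judged by C8-C6 and S1-C2, is that early or late? Judged by how far the bond changes have come, the transition state is early. How high is the barrier to joining C8 to C6 and S1 to C2, and what does a second method say? The calculation gives a 13.7 kcal/mol barrier in electronic energy above the complex of the two partners at B3LYP-D3(BJ)/def2-SVP in the gas phase. Beside it stands a 16.2 kcal/mol barrier in electronic energy above the complex of the two partners at ωB97M-V/def2-TZVP//B3LYP-D3(BJ)/def2-SVP in the gas phase. What do C8-C6 and S1-C2 show at that point, by length and by bond order? 42% into the stretch of the path in which the bonds change, the electronic energy at B3LYP-D3(BJ)/def2-SVP in the gas phase stands at 13.7 kcal/mol above the complex of the two partners; C8-C6 is 2.28 Å long (bond order 0.28), S1-C2 is 2.66 Å long (0.29). The point at 42% of that stretch is not the path's end: its energy stands 51.2 kcal/mol above the minimum at the product end of the path. The step carries a reaction energy in electronic energy between the minima at the two ends of the path at B3LYP-D3(BJ)/def2-SVP in the gas phase that comes to -37.5 kcal/mol. This step's reaction energy is better taken from ωB97M-V/def2-TZVP, which on the same geometries gives -46.4 kcal/mol.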